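`C[C:6](=[CH2:3])[CH-:8][N+:9]#[C:2]c1ccco1`

The bonds at stake lie between C2 and C3, between C6 and C3, and between C8 and C6, and a sceptic starts from the drawing alone: `C[C:6](=[CH2:3])[CH-:8][N+:9]#[C:2]c1ccco1>>C[C:6]1=[CH:8][N:9]=[C:2](c2ccco2)[CH2:3]1`.

As drawn, from left to right, this step is a 1,5-electrocyclisation of a C-vinyl nitrile ylide.

Throughout, by bond order is meant the Wiberg bond order in the IAO basis.

Take the atoms one by one. The reactant already holds a single chain running from C3 through C6, C8 and N9 to C2. C3 and C2 are the two ends of that chain, so joining them closes a ring. Exactly one bond forms, C2-C3, and none breaks. As drawn, C6-C3 drops to a single bond. As drawn, C8-C6 rises to a double bond, and C2-N9 drops from a triple to a double bond. The product has a five-membered ring. Does any hydrogen move? The drawing says otherwise: C3 carries two hydrogens on both sides, and C8 carries one on both sides. The methyl group stays on C6, and the furan ring stays on C2. The reactant bears a formal negative charge on C8 and a formal positive charge on N9, and the product bears neither.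

A drawing gives two ends and no energy, and a sceptic accepts no height without a number. For the energies, what follows is electronic energy at B3LYP-D3(BJ)/def2-SVP in the gas phase, with each barrier counted from the minimum at the reactant end of the path, wherever nothing else is named.

How far apart do C2 and C3 stand near the start of the stretch? The point at 1% of the stretch of the path in which the bonds change has an electronic energy at B3LYP-D3(BJ)/def2-SVP in the gas phase of 8.2 kcal/mol above the minimum at the reactant end of the path, with 2.78 Å for C2-C3 (bond order 0.13).

Where does the transition state lie? The transition state comes at 33% of the stretch of the path in which the bonds change.

And how far has the bond change come at that saddle point? Judged by how far the bond change has come at the transition state, 25% (under 40% early, over 60% late), the transition state is early; the per cent of the stretch says where it lies on the way, which is another measure.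

How high is the saddle point? The calculation puts it at a barrier of 11.4 kcal/mol above the minimum at the reactant end of the path, in electronic energy at B3LYP-D3(BJ)/def2-SVP in the gas phase. A second level for the same saddle point comes to a barrier of 9.2 kcal/mol above the minimum at the reactant end of the path, in electronic energy at ωB97M-V/def2-TZVP//B3LYP-D3(BJ)/def2-SVP in the gas phase.

The path runs in one stage.

Where along the stretch does C2-C3 reach the middle of its change? C2-C3 reaches half of its change at 52% of the stretch of the path in which the bonds change.

How close are C2 and C3, and how strong is their bond, near the close of the stretch? The point at 98% of the stretch of the path in which the bonds change has an electronic energy at B3LYP-D3(BJ)/def2-SVP in the gas phase of 24.5 kcal/mol below the minimum at the reactant end of the path, with 1.65 Å for C2-C3 (bond order 0.95).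

The point at 98% of that stretch is not the path's end: its energy stands 18.6 kcal/mol above the minimum at the product end of the path.

The calculation assigns the step a -43.1 kcal/mol reaction energy between the minima at the two ends of the path, in electronic energy at B3LYP-D3(BJ)/def2-SVP in the gas phase. With the geometries unchanged, a better level, ωB97M-V/def2-TZVP, gives this step a reaction energy of -50.4 kcal/mol.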